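Which bonds change, and at which atoms, in `[CH:6]#[N+:8][CH2-:9].CCS[CH:3]=[CH2:4]>>CCS[C@H:3]1[CH:6]=[N:8][CH2:9][CH2:4]1`?

As drawn, from left to right, this step is a 1,3-dipolar cycloaddition of a nitrile ylide to an alkene. Two bonds have to be made, C6-C3 and C9-C4. The ylide supplies C6 and C9. C6 carries one hydrogen and is triply bonded to N8, which bears the positive charge; C9 is a methylene end with the negative charge, joined to N8. The alkene supplies C3 and C4. C3 carries one hydrogen and a sulfur atom with an ethyl group on it, and C4 is a methylene end. No bond breaks outright as drawn: C3-C4 drops to a single bond, and the carbon-nitrogen triple bond appears as a double bond in the product. That product is a neutral five-membered ring of C3, C6, N8, C9 and C4, with C3 drawn as a stereocentre.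

The level is B3LYP-D3(BJ)/def2-SVP throughout, and the kind of energy is electronic; nothing was optimised in a solvent model: the gas-phase geometries are kept, and the energy in such a model is computed on them as they are; each barrier stands above the separated molecules. In the gas phase this step's barrier is 4.4 kcal/mol; in a conductor-like polarizable continuum model of acetonitrile it is 6.5 kcal/mol; that makes a shift of +2.1 kcal/mol. In the class as counted, 166 steps, eight of ten shifts lie from +0.8 kcal/mol to +2.7 kcal/mol, around a median of +1.8 kcal/mol; this step belongs to those counted and lies within that span. Turning to a further step of this class, the estimate of the barrier in the conductor-like model of acetonitrile is the value in the gas phase plus 1.8 kcal/mol; the margin that goes with the estimate is 1.0 kcal/mol, the farthest that the span runs from its median; the margin is on the shift alone, not on how true the continuum model is; the margin of this class is larger than half of its median shift (1.0 kcal/mol against 1.8 kcal/mol): in eight of ten counted steps the barrier shifts the same way, by +0.8 kcal/mol at one end and +2.7 kcal/mol at the other. On the present step 4.4 kcal/mol plus 1.8 kcal/mol comes out at 6.2 kcal/mol, beside 6.5 kcal/mol computed in the conductor-like model of acetonitrile, and that leaves 0.3 kcal/mol, inside the margin; with nothing added the gap would be 2.1 kcal/mol.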